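`C1([CH:1]([CH:6]2[CH2:3][CH2:4][CH2:2][CH2:5][CH2:7]2)C(=O)N[C@H]2CC[C@H]3CN(Cc4cc(ccc4)C)C[C@@H]23)CCCCC1`

A cyclopentane ring and a pyrrolidine ring share a carbon-carbon bond in this molecule. The ring nitrogen carries a methylbenzyl group, and a cyclopentane carbon beside the fusion carries an amide nitrogen. The amide carbonyl carbon is bonded to C1, which bears an unlabelled cyclohexyl ring and, through C6, the labelled cyclohexane ring. The structure is `C1([CH:1]([CH:6]2[CH2:3][CH2:4][CH2:2][CH2:5][CH2:7]2)C(=O)N[C@H]2CC[C@H]3CN(Cc4cc(ccc4)C)C[C@@H]23)CCCCC1`. The moving ring runs C6-C3-C4-C2-C5-C7 and closes from C7 back to C6. The step is a cyclohexane ring passing out of its chair. The chair is the one in which C1 on C6 is equatorial. The two minima are a chair and a twist-boat. The coordinates and energies stem from OrbMol v2, a neural network potential.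

The forecaster began from the parent cyclohexane, whose climb through a half-chair-like crest and settling in the twist-boat served as the baseline. With C1 equatorial in the starting chair, no axial strain awaited release, and the ring was judged no easier to distort than the parent. Flattening at C6 was seen to press the branched C1 against the ring hydrogens on C3 and C7. Yet the forecaster reasoned that the path could place the flattening away from C6 and that rotation about the C1-C6 bond could relieve most contacts, leaving only a small penalty at the crest. In the twist-boat, C6 was thought able to hold C1 in a pseudo-equatorial site, with gauche contact from the neighbouring cyclohexyl and the amide adding a little strain and gas-phase dispersion offsetting part of it. The distant bicyclic amine and the methylbenzyl group were assigned no direct role, and the forecaster committed to values slightly above those of the parent ring.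

Barriers start from the first minimum, in gas-phase electronic energy, where nothing else is named. The calculation gives a barrier of 9.5 kcal/mol in electronic energy. The barrier belongs to one starting conformer. The same step carries 10.1 kcal/mol as the free energy of activation at 298 K (low modes after Grimme). The potential was built to copy ωB97M-V with def2-TZVPD. Counted from the start, the final form is 5.0 kcal/mol higher in electronic energy. In free energy at 298 K the end lies at 5.2 kcal/mol against the start. The twist-boat faces a barrier of 4.5 kcal/mol in electronic energy for the way back. The ring's puckering amplitude reads 0.59 Å at the saddle point, against 0.57 Å in the chair and 0.77 Å in the twist-boat. The inverted chair lies beyond this step and was not computed. The guess of 10.9 kcal/mol for the barrier in electronic energy proved 1.4 kcal/mol too high. For the end minus the start in electronic energy the forecast stood at 5.9 kcal/mol, 0.9 kcal/mol too high.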